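In `CN(C)[C:2](=[CH2:9])[O:5][CH2:6]/[CH:4]=[CH:8]/CO` the carbon C2 carries a dimethylamino group, the terminal methylene C9 and the oxygen O5. O5 is joined through the methylene C6 to the alkene C4-C8, and C8 bears a hydroxymethyl group. C9 and C8 are the two ends of a chain of six atoms. In going to `CN(C)[C:2]([CH2:9][C@@H:8](CO)[CH:4]=[CH2:6])=[O:5]` the bond C9-C8 forms and O5-C6 breaks. C2-O5 rises to a double bond, and so does C6-C4. C9-C2 drops to a single bond, and so does C4-C8. The reacting atoms form a ring of six atoms at the transition state, in a boat shape.

The forecaster reasoned that a carbon-oxygen single bond and a carbon-carbon double bond are traded for a carbon-carbon single bond and a carbonyl group. It reasoned that an amide carbonyl would be a better resting place for the nitrogen lone pair than the alkene of the reactant. The terminal alkene of the product was expected to cost some stability. The step should therefore release energy. For the barrier, the forecaster argued that the dimethylamino group would push electron density toward the forming bond and ease the passage relative to a plain allyl vinyl ether. The boat shape was expected to add a penalty over a chair.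

A convention comes ahead of the energies: barriers are counted from the reactant at its lowest located minimum; unless something else is named they are given in electronic energy, in the gas phase, at ωB97M-V/def2-TZVP//B3LYP-D3(BJ)/def2-SVP. For the saddle point the calculation gives a barrier of 27.9 kcal/mol in electronic energy above the reactant at its lowest located minimum at ωB97M-V/def2-TZVP//B3LYP-D3(BJ)/def2-SVP in the gas phase. On this height, the blind forecast of 27.0 kcal/mol for the barrier in electronic energy above the reactant at its lowest located minimum at ωB97M-V/def2-TZVP//B3LYP-D3(BJ)/def2-SVP in the gas phase came out 0.9 kcal/mol too low, which counts as a hit. The energy change across the step is a -35.1 kcal/mol reaction energy in electronic energy between the separate, relaxed molecules of the two sides at ωB97M-V/def2-TZVP//B3LYP-D3(BJ)/def2-SVP in the gas phase. The blind forecast of -22.0 kcal/mol for the reaction energy in electronic energy between the separate, relaxed molecules of the two sides at ωB97M-V/def2-TZVP//B3LYP-D3(BJ)/def2-SVP in the gas phase came out 13.1 kcal/mol too high.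

The same saddle point can be quoted in other kinds of energy. Zero-point energy is the vibrational energy that a molecule keeps even in its lowest vibrational state. With it included, the result is a barrier of 26.6 kcal/mol in electronic energy with zero-point energy above the reactant at its lowest located minimum at ωB97M-V/def2-TZVP//B3LYP-D3(BJ)/def2-SVP in the gas phase. Thermal terms lead to a barrier of 26.2 kcal/mol in enthalpy above the reactant at its lowest located minimum at ωB97M-V/def2-TZVP//B3LYP-D3(BJ)/def2-SVP in the gas phase. The next kind is a barrier of 27.8 kcal/mol in free energy (harmonic, 1 atm) above the reactant at its lowest located minimum at ωB97M-V/def2-TZVP//B3LYP-D3(BJ)/def2-SVP in the gas phase. Another treatment of the low modes yields a barrier of 27.4 kcal/mol in free energy (low modes after Grimme, 1 atm) above the reactant at its lowest located minimum at ωB97M-V/def2-TZVP//B3LYP-D3(BJ)/def2-SVP in the gas phase. At the other standard state the harmonic value is a barrier of 27.8 kcal/mol in free energy (harmonic, 1 M) above the reactant at its lowest located minimum at ωB97M-V/def2-TZVP//B3LYP-D3(BJ)/def2-SVP in the gas phase.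

Next comes the level of theory, on unchanged geometries: the barrier in electronic energy above the reactant at its lowest located minimum in the gas phase, always with the saddle point and the minima on both sides as optimised at B3LYP-D3(BJ)/def2-SVP, comes to 20.7 kcal/mol at B3LYP-D3(BJ)/def2-SVP, 24.2 kcal/mol at PBE0-D3(BJ)/def2-SVP, 27.5 kcal/mol at ωB97X-D/def2-TZVP and 27.9 kcal/mol at ωB97M-V/def2-TZVP. As shifts, set against B3LYP-D3(BJ)/def2-SVP, PBE0-D3(BJ)/def2-SVP//B3LYP-D3(BJ)/def2-SVP raises the barrier, counted from the reactant at its lowest located minimum, by 3.5 kcal/mol, both in electronic energy in the gas phase. Likewise, set against B3LYP-D3(BJ)/def2-SVP, ωB97X-D/def2-TZVP//B3LYP-D3(BJ)/def2-SVP raises the barrier, counted from the reactant at its lowest located minimum, by 6.7 kcal/mol, both in electronic energy in the gas phase.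

The medium comes at the end. For toluene, going from the gas phase to the SMD (solvation model based on density) continuum model of toluene at B3LYP-D3(BJ)/def2-SVP, in electronic energy, moves the barrier, counted from the reactant at its lowest located minimum, by 0.2 kcal/mol, which counts as about the same. For acetonitrile, going from the gas phase to the SMD (solvation model based on density) continuum model of acetonitrile at B3LYP-D3(BJ)/def2-SVP, in electronic energy, moves the barrier, counted from the reactant at its lowest located minimum, by 0.1 kcal/mol, which counts as about the same.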